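In `C[C@@H:3]1[O:5][C:2](=O)[CH2:1][CH:6]=[C:9]1Cc1ccccc1>>C/[CH:3]=[C:9](/Cc1ccccc1)[CH:6]=[CH2:1].O=[C:2]=[O:5]`, the bonds to be broken are C1-C2 and C3-O5, and no bond forms between atoms that were apart. The reactant is a six-membered ring of C1, C2, O5, C3, C9 and C6, with a carbonyl oxygen on C2, a methyl group on C3 and a benzyl group on C9. Its one ring double bond lies between C6 and C9. Loss of the two bonds frees C2 and O5, with the carbonyl oxygen, as one molecule, and O5-C2 gains double-bond character. The chain of C1, C6, C9 and C3 remains as the diene: C1-C6 rises to a double bond, C9-C3 rises to a double bond, and C6-C9 drops to a single bond. The benzyl group stays on C9 and the methyl group stays on C3. As drawn, from left to right, this step is a retro-hetero-Diels-Alder loss of carbon dioxide from a 3,6-dihydro-2-pyranone to a diene.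

The saddle point and the minima on both sides were optimised at B3LYP-D3(BJ)/def2-SVP; M06-2X/def2-TZVP and ωB97X-D/6-311+G(d,p) are single points on those structures. How high does the saddle point stand above the reactant at each of these levels? How far does that number differ between the level of the geometry and each of the other two? And what separates the reactant from the products at each one? These questions concern this one saddle point and nothing beyond it. Throughout, the level is B3LYP-D3(BJ)/def2-SVP in the gas phase and the energies are given in electronic energy, unless something else is named; a barrier is counted from the reactant at its lowest located minimum.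

The shifts come first, one single-point level at a time. For the first of them, in electronic energy in the gas phase, the change from B3LYP-D3(BJ)/def2-SVP to M06-2X/def2-TZVP//B3LYP-D3(BJ)/def2-SVP raises the barrier, counted from the reactant at its lowest located minimum, by 7.9 kcal/mol. For the second, in electronic energy in the gas phase, the change from B3LYP-D3(BJ)/def2-SVP to ωB97X-D/6-311+G(d,p)//B3LYP-D3(BJ)/def2-SVP raises the barrier, counted from the reactant at its lowest located minimum, by 4.7 kcal/mol.

What, then, are the barriers themselves, taken in the same order? As computed, keeping the structures of the saddle point and of the minima on both sides as B3LYP-D3(BJ)/def2-SVP gave them, the barrier in electronic energy above the reactant at its lowest located minimum in the gas phase is 44.2 kcal/mol at B3LYP-D3(BJ)/def2-SVP, 52.1 kcal/mol at M06-2X/def2-TZVP and 48.9 kcal/mol at ωB97X-D/6-311+G(d,p).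

The two ends of the step remain: the ring on the left, the diene and carbon dioxide on the right. What lies between them at each level? The step as drawn carries a 5.3 kcal/mol reaction energy in electronic energy between the separate, relaxed molecules of the two sides at B3LYP-D3(BJ)/def2-SVP in the gas phase. For the first single-point level, the calculation finds a 5.1 kcal/mol reaction energy in electronic energy between the separate, relaxed molecules of the two sides at M06-2X/def2-TZVP//B3LYP-D3(BJ)/def2-SVP in the gas phase. The second single-point level brings a 4.7 kcal/mol reaction energy in electronic energy between the separate, relaxed molecules of the two sides at ωB97X-D/6-311+G(d,p)//B3LYP-D3(BJ)/def2-SVP in the gas phase.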